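Two drawn bonds to track in `C[C:5](=[CH2:8])[CH2:9][S@@:1](C)=[N:3]C(=O)CC#N>>C[C:5]([CH2:8][N:3](C(=O)CC#N)[S:1]C)=[CH2:9]`: C8-N3 forms and C9-S1 breaks. Reading the labels off both sides: in the reactant, S1 carries a methyl group, C9 and a double bond to N3, and N3 carries the acyl chain that ends in the cyano group. In the product, N3 holds C8, S1 and that same acyl chain, and S1 keeps its methyl group. The three-carbon unit C8, C5, C9 is attached through C9 on the left and through C8 on the right. Its double bond moves as well: C8-C5 drops to a single bond and C5-C9 rises to a double bond, while outside that unit S1-N3 drops to a single bond. C5 keeps its methyl group on both sides. S1 is drawn as a stereocentre on the left only.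

As drawn, from left to right, this step is a [2,3] rearrangement of an allyl sulfilimine to an N-allyl sulfenamide.

What I want from this step: how high is the saddle point between these two structures, and which number do I write down when somebody asks for the barrier? Does that number move when the kind of energy changes? And where does the path end, relative to where it starts?

Convention first: energies are given in electronic energy at ωB97M-V/def2-TZVP//B3LYP-D3(BJ)/def2-SVP in the gas phase and a barrier is counted from the reactant at its lowest located minimum, unless something else is named. The bare number for this saddle point is a barrier that comes to 25.6 kcal/mol in electronic energy above the reactant at its lowest located minimum at ωB97M-V/def2-TZVP//B3LYP-D3(BJ)/def2-SVP in the gas phase.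

From here on the saddle point stays the same structure, and only the kind of energy changes. Zero-point energy is the energy of vibration that a molecule retains even at absolute zero. With that term in place, the saddle point has a barrier that comes to 24.6 kcal/mol in electronic energy with zero-point energy above the reactant at its lowest located minimum at ωB97M-V/def2-TZVP//B3LYP-D3(BJ)/def2-SVP in the gas phase.

Now the thermal terms. In enthalpy, the calculation places the saddle point at a barrier that comes to 24.3 kcal/mol in enthalpy above the reactant at its lowest located minimum at ωB97M-V/def2-TZVP//B3LYP-D3(BJ)/def2-SVP in the gas phase. Read as a shift, going from electronic energy to enthalpy at B3LYP-D3(BJ)/def2-SVP in the gas phase lowers the barrier, counted from the reactant at its lowest located minimum, by 1.3 kcal/mol.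

Free energy is the next kind, and the harmonic treatment comes with a barrier that comes to 26.0 kcal/mol in free energy (harmonic, 1 atm) above the reactant at its lowest located minimum at ωB97M-V/def2-TZVP//B3LYP-D3(BJ)/def2-SVP in the gas phase. Read as a shift, going from electronic energy to free energy (harmonic, 1 atm) at B3LYP-D3(BJ)/def2-SVP in the gas phase moves the barrier, counted from the reactant at its lowest located minimum, by 0.4 kcal/mol: the two values count as about the same. Treating the low modes differently gives a barrier that comes to 25.3 kcal/mol in free energy (low modes after Grimme, 1 atm) above the reactant at its lowest located minimum at ωB97M-V/def2-TZVP//B3LYP-D3(BJ)/def2-SVP in the gas phase.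

The standard state is the remaining choice. With the harmonic treatment back in place, the saddle point has a barrier that comes to 26.0 kcal/mol in free energy (harmonic, 1 M) above the reactant at its lowest located minimum at ωB97M-V/def2-TZVP//B3LYP-D3(BJ)/def2-SVP in the gas phase. The low-mode treatment on that standard state gives a barrier that comes to 25.3 kcal/mol in free energy (low modes after Grimme, 1 M) above the reactant at its lowest located minimum at ωB97M-V/def2-TZVP//B3LYP-D3(BJ)/def2-SVP in the gas phase.

Last question: where the path ends. The step has a reaction energy that comes to -26.1 kcal/mol in electronic energy between the minima at the two ends of the path at ωB97M-V/def2-TZVP//B3LYP-D3(BJ)/def2-SVP in the gas phase. The path also shows a reaction energy that comes to -34.6 kcal/mol in electronic energy between the minima at the two ends of the path at B3LYP-D3(BJ)/def2-SVP in the gas phase.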